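`CC(C)(C)c1ccc2[c:9]([C:3](=[O:10])[O-:7])[n:2][o:8][c:5]2c1`

Two bonds have to break, C3-C9 and N2-O8, and the drawing marks none that forms. A sceptic starts from that drawing and from nothing else: `CC(C)(C)c1ccc2[c:9]([C:3](=[O:10])[O-:7])[n:2][o:8][c:5]2c1>>CC(C)(C)c1ccc([C:9]#[N:2])[c:5]([O-:8])c1.[C:3](=[O:10])=[O:7]`. As drawn, from left to right, this step is a Kemp decarboxylation, in which a 1,2-benzisoxazole-3-carboxylate loses carbon dioxide in one step as the N-O bond breaks.

Now check it atom by atom. The reactant is an anion built from a five-membered ring fused to a six-membered ring, and the six-membered ring carries the tert-butyl group. The ring with the heteroatoms holds C9, N2, O8 and C5. C9 bears the carboxylate carbon C3, and C3 holds O7 and O10, with the formal negative charge on O7. N2 and O8 are bonded to each other, and O8 is bonded to C5. On the right of the arrow, C3 stands apart with O7 and O10 as carbon dioxide. O7-C3 rises to a double bond. C9 and N2 now make the cyano group, and C9-N2 is drawn as a triple bond. O8 is still attached to C5 and carries the negative charge. The tert-butyl group is drawn the same on both sides. No other reagent stands on either side of the arrow: one anion goes in, one anion and one neutral molecule come out.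

The drawing names the bonds; energies and timing have to come from the calculation. Here energies are given in electronic energy at B3LYP-D3(BJ)/ma-def2-SVP (with p functions on hydrogen) in a conductor-like polarizable continuum model of acetonitrile, unless something else is named, and a barrier is counted from the minimum at the reactant end of the path; the geometries were optimised in that medium too. Bond orders are Wiberg bond orders in the IAO basis.

How do C3-C9 and N2-O8 stand partway up the climb? 23% into the stretch of the path in which the bonds change, the electronic energy at B3LYP-D3(BJ)/ma-def2-SVP (with p functions on hydrogen) in a conductor-like polarizable continuum model of acetonitrile stands at 12.6 kcal/mol above the minimum at the reactant end of the path; C3-C9 is 1.60 Å long (bond order 0.80), N2-O8 is 1.74 Å long (0.78).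

And where on that stretch does the saddle point lie? The transition state comes at 57% of the stretch of the path in which the bonds change.

How high is it? The calculation gives a 21.3 kcal/mol barrier in electronic energy above the minimum at the reactant end of the path at B3LYP-D3(BJ)/ma-def2-SVP (with p functions on hydrogen) in a conductor-like polarizable continuum model of acetonitrile. Beside it stands a 28.9 kcal/mol barrier in electronic energy above the minimum at the reactant end of the path at ωB97M-V/def2-TZVP//B3LYP-D3(BJ)/ma-def2-SVP (with p functions on hydrogen) in a conductor-like polarizable continuum model of acetonitrile.

Do C3-C9 and N2-O8 change together, or one after the other? Along the path N2-O8 changes before C3-C9.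

At which points does each of them reach the middle of its change? N2-O8 reaches half of its change at 43% of the stretch of the path in which the bonds change, and C3-C9 reaches half of its change at 60% of that stretch. The path runs in one stage.

Then how far have N2-O8 and C3-C9 moved at the saddle point? The two breaking bonds have made 57% of their change in bond order at the transition state, on average: by that measure (under 40% early, over 60% late) it is central; where it lies on the way, in per cent of the stretch, is another measure.

What remains of C3-C9 and N2-O8 past the saddle point? 76% into the stretch of the path in which the bonds change, the electronic energy at B3LYP-D3(BJ)/ma-def2-SVP (with p functions on hydrogen) in a conductor-like polarizable continuum model of acetonitrile stands at 17.0 kcal/mol above the minimum at the reactant end of the path; C3-C9 is 2.02 Å long (bond order 0.24), N2-O8 is 2.33 Å long (0.14). At 76% of that stretch the path is not yet at its end: the energy there lies 39.0 kcal/mol above the minimum at the product end of the path. The step has a reaction energy in electronic energy between the minima at the two ends of the path at B3LYP-D3(BJ)/ma-def2-SVP (with p functions on hydrogen) in a conductor-like polarizable continuum model of acetonitrile that comes to -22.0 kcal/mol.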